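Here is today's step, class, drawn out for you: `CC(C)/[CH:1]=[S+:9]/[O-:8].FC(F)(F)[C:2]#[CH:5]>>CC(C)[C@H:1]1[S:9][O:8][CH:5]=[C:2]1C(F)(F)F`. What sits on the reacting atoms? Start with the left-hand molecule. C1 carries an isopropyl group and one hydrogen, and it is doubly bonded to S9. S9 carries O8, and as drawn S9 bears a formal plus and O8 a formal minus. You are looking at a chain of three atoms, C1, S9 and O8, with a carbon at one end and an oxygen at the other. Now the other molecule. C2 and C5 are joined by a triple bond. C2 carries the trifluoromethyl group, and C5 carries one hydrogen and nothing else.

What can the two ends of that chain do with those two carbons? Read the right-hand side of the arrow and you have it. C1-C2 forms and O8-C5 forms, so two new bonds close a ring. The product is a ring of five atoms, running C1, S9, O8, C5, C2 and back to C1. Which end goes to which carbon? As drawn, the carbon with the isopropyl group is bonded to the carbon with the trifluoromethyl group, and the oxygen is bonded to the carbon with the hydrogen. Inside the ring, C1-S9 drops to a single bond and C2-C5 drops to a double bond. The formal plus and the formal minus are gone from the product as drawn. C1 now bears four different neighbours, the isopropyl group, a hydrogen, S9 and C2, and the product is drawn with one configuration at that carbon.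

At the saddle point of this step the reacting atoms form a ring of five atoms. How high is that saddle point? Energies are electronic, at B3LYP-D3(BJ)/def2-SVP; the barrier is counted from the complex of the two partners; each number in a solvent rests on single points at the gas-phase geometries and is set against the gas phase; 0.5 kcal/mol or less counts as about the same. The calculation finds a barrier of 13.9 kcal/mol in the gas phase for this step. The conductor-like model raises the barrier by 0.7 kcal/mol in acetonitrile and raises it by 0.4 kcal/mol in toluene: the second counts as about the same as in the gas phase. SMD raises the barrier by 0.2 kcal/mol in acetonitrile and raises it by 0.1 kcal/mol in toluene: both count as about the same as in the gas phase. Which of the two continuum models is used, the conductor-like one or SMD, moves the barrier by no more than 0.5 kcal/mol for either solvent. By charge is meant the IAO charge. The labelled atoms are C1, S9 and O8 of the left-hand molecule and C2 and C5 of the triple bond: C1-C2 and O8-C5 form at them, C1-S9 drops to a single bond and C2-C5 drops to a double bond. Signs aside, the labelled atoms bear 0.40 e less charge at the transition state than at the reactant end of the path. Of every 100 steps computed alike whose labelled atoms bear over 0.10 e less charge, signs aside, at the transition state, acetonitrile in the conductor-like model lowers the barrier in 31, leaves it about the same in 35 and raises it in 34: this step is one of the 34 with the higher barrier; in SMD acetonitrile leaves this step's barrier about the same. Oxidised sulfur needs a larger basis than def2-SVP. This step's gas-phase barrier is better taken from ωB97M-V/def2-TZVP, which on the same geometries gives 21.5 kcal/mol.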